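Take the reaction as drawn, `NC1(N)[CH2:3][CH:9]1[OH:6].[CH2:2]=[CH2:7]>>NC(N)([CH2:3][CH2:7][CH3:2])[CH:9]=[O:6]`, and start with the groups at its reacting atoms. A class means here the same pattern of bonds that form, break or change their order, between the same elements; its members are steps of two public data sets, computed anew. What do you see in the ring molecule? It has a three-membered carbon ring made of an unlabelled carbon carrying two amino groups, the methylene carbon C3, and C9, which carries one hydrogen and a hydroxyl group. The oxygen of that hydroxyl group is O6, and its hydrogen is H6. C3 and C9 are both bonded to the carbon with the two amino groups, and they are also bonded to each other. The second molecule is ethene: C2 and C7 are joined by a double bond, each has two hydrogens, and neither end has a substituent.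

Which bonds change? Compare the labels on the two sides. C3-C9 breaks, and the three-membered ring is lost. O6-H6 breaks as well. C2-H6 forms, which places H6 on one ethene carbon. C3-C7 forms, a new carbon-carbon bond to the other ethene carbon. C9-O6 rises to a double bond, and C7-C2 drops to a single bond. That makes two bonds that form and two that break.

What do the reacting atoms make at the saddle point? There, C2, H6, O6, C9, C3 and C7 form a ring of six atoms.

And what is new in the product, `[CH3:2][CH2:7][CH2:3]C(N)(N)[CH:9]=[O:6]`? The carbon with the two amino groups now bears an aldehyde group, C9 double-bonded to O6, and a propyl chain running through C3 and C7 to a methyl group at C2.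

Electronic energies in the gas phase, barriers from the separated molecules; both levels on geometries from B3LYP-D3(BJ)/def2-SVP. This step's barrier is 41.8 kcal/mol at B3LYP/def2-SVP and 36.8 kcal/mol at B3LYP-D3(BJ)/def2-SVP: it moves by -5.0 kcal/mol. Eight of ten of the 68 steps of its class computed alike show a move between -8.1 kcal/mol and -5.6 kcal/mol, with a median of -6.6 kcal/mol: this step lies over the upper end of that span. What to allow for on a next step of this class computed alike: 1.5 kcal/mol around the barrier at B3LYP/def2-SVP with the class's median added, as in eight of ten or more of these steps. On this step itself 41.8 kcal/mol with the median added gives 35.2 kcal/mol, 1.6 kcal/mol from the 36.8 kcal/mol at B3LYP-D3(BJ)/def2-SVP: outside that allowance; with nothing added the two barriers lie 5.0 kcal/mol apart; this step is itself among the 68 steps counted.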